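A sceptic starts by naming the molecules and asking what orbitals they bring: partner A is `FC(F)[C:8]#[N+:7][S-:6]`, which bears S6, N7 and C8, and partner B is `C/[CH:9]=[N:5]/C`, which bears N5 and C9. Partner A brings the HOMO of partner A at -6.7 eV at B3LYP-D3(BJ)/def2-SVP and the LUMO of partner A at -1.5 eV at B3LYP-D3(BJ)/def2-SVP. Partner B brings the HOMO of partner B at -6.7 eV at B3LYP-D3(BJ)/def2-SVP and the LUMO of partner B at 0.1 eV at B3LYP-D3(BJ)/def2-SVP. Which pairing of a filled and an empty orbital lies closer? The gap from the HOMO of partner B to the LUMO of partner A at B3LYP-D3(BJ)/def2-SVP, 5.3 eV, is smaller than the gap from the HOMO of partner A to the LUMO of partner B at B3LYP-D3(BJ)/def2-SVP, 6.7 eV.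

The drawing comes next: `FC(F)[C:8]#[N+:7][S-:6].C/[CH:9]=[N:5]/C>>C[C@@H:9]1[S:6][N:7]=[C:8](C(F)F)[N:5]1C`. As drawn, from left to right, this step is a 1,3-dipolar cycloaddition of a nitrile sulfide to an imine. C8 bears the difluoromethyl group, and N7 stands between C8 and S6. In partner B, N5 and C9 are joined by a double bond, and each carries a methyl group. Two bonds form, C8-N5 and S6-C9. The product holds a five-membered ring. C8-N7 is drawn triple in partner A and double in the product, and N5-C9 drops to a single bond.

How long are the forming bonds at the saddle point? The optimised structure has 2.04 Å for C8-N5 and 3.10 Å for S6-C9 at the transition state. The product ring has C8-N5 at 1.39 Å at the product end of the path and S6-C9 at 1.86 Å. Lengths alone leave the bonding open, and a measure is needed: the bond orders are of Wiberg's kind, in the IAO basis and the charges are IAO charges, at B3LYP-D3(BJ)/def2-SVP. How far has each forming bond come? C8-N5 has covered 26% of the way to its product bond order at the transition state, and S6-C9 has covered 13% of the way to its product bond order. On average the two forming bonds stand at 20% of their change in bond order. And the two multiple bonds? The saddle point carries a C8-N7 bond order of 2.20 and an N5-C9 bond order of 1.76. Where does this point lie between the two ends of the path? This is an early transition state.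

What happens to the charge on N5 as it nears C8? N5 carries -0.29 e on N5 at the reactant end of the path and -0.23 e on N5 at the transition state. C8 shows 0.07 e on C8 at the reactant end of the path and 0.10 e on C8 at the transition state.

Now the costs have to be known, and what follows is electronic energy at ωB97M-V/def2-TZVP on geometries from B3LYP-D3(BJ)/def2-SVP in the gas phase wherever nothing else is named, with each barrier counted from the separated molecules. What does it take to bend each partner into shape? The electronic distortion energy of partner A at B3LYP-D3(BJ)/def2-SVP in the gas phase, 11.9 kcal/mol, is larger than that of partner B, 2.8 kcal/mol. What do the bent partners get back from each other? Against the cost stands an electronic interaction energy of -19.0 kcal/mol between the two distorted partners at the transition state at B3LYP-D3(BJ)/def2-SVP in the gas phase.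

How high is the climb? The calculation puts the step at a -0.4 kcal/mol barrier in electronic energy above the separated molecules at ωB97M-V/def2-TZVP//B3LYP-D3(BJ)/def2-SVP in the gas phase. Beside it stands an 8.6 kcal/mol barrier in electronic energy above the complex of the two partners at ωB97M-V/def2-TZVP//B3LYP-D3(BJ)/def2-SVP in the gas phase. The minus sign means that the saddle point lies below the separated molecules, which first bind to a complex 9.0 kcal/mol below them. Where does the step end? It closes with a reaction energy in electronic energy between the separate, relaxed molecules of the two sides at ωB97M-V/def2-TZVP//B3LYP-D3(BJ)/def2-SVP in the gas phase that comes to -55.5 kcal/mol.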